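A forecaster's first thought on seeing the structures would be of the pairing: which end of the dipole should meet which end of the alkene. The reaction as drawn is `C1CC1[N+:5](=[CH2:9])[O-:8].C[C:6](C)=[CH2:1]>>C[C:6]1(C)[CH2:9][N:5](C2CC2)[O:8][CH2:1]1`. As drawn, from left to right, this step is a 1,3-dipolar cycloaddition of a nitrone to an alkene. Partner A is `[CH2:9]=[N+:5]([O-:8])C1CC1`, which bears N5, O8 and C9, and partner B is `[CH2:1]=[C:6](C)C`, which bears C1 and C6. In partner A, N5 bears a cyclopropyl group and a formal positive charge, with a double bond to C9 and a single bond to O8, which bears the formal negative charge. In partner B, C6 bears two methyl groups and a double bond to the methylene carbon C1. C9-C6 and O8-C1 form, and C9-N5 and C6-C1 each drop to a single bond. The product holds a five-membered ring of C1, C6, C9, N5 and O8.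

The forecaster judged the pairing of C9 with C6 to be the poorer orbital match. It reasoned that the open methylene carbon C1 should be the natural partner of C9. The two methyl groups on C6 should add to the cost of the step. The forecaster expected a raised barrier from these two causes. The forecaster expected O8-C1 at the open methylene end to be the shorter forming bond. It reasoned that C9-C6 should stay the longer one because of the two methyl groups on C6. The forecaster concluded that the transition state should be central because both new bonds would still be long.

The path has a single stage, and the saddle point on it carries a single imaginary frequency of 423i cm-1. The optimised structure there shows a C9-C6 distance of 2.11 Å at the transition state; the forecast of 2.40 Å for C9-C6 came out 0.29 Å too long. At the oxygen end stands an O8-C1 distance of 2.13 Å. The forecast of 2.08 Å for O8-C1 came out 0.05 Å too short, which counts as a hit. In the imaginary mode, C9-C6 makes up 63% of the stretching of the two forming bonds in the imaginary mode, and O8-C1 makes up 37% of the stretching of the two forming bonds in the imaginary mode. The closed ring has a C9-C6 distance of 1.55 Å at the product end of the path and an O8-C1 distance of 1.44 Å.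

For the electronic description, charges are IAO charges and bond orders are Wiberg bond orders in the IAO basis, at B3LYP-D3(BJ)/def2-SVP. The two forming contacts appear as C9-C6 with a bond order of 0.43 at the transition state and O8-C1 with a bond order of 0.37. Within the old framework of the partners the calculation has C9-N5 with a bond order of 1.33, C6-C1 with a bond order of 1.46 and N5-O8 with a bond order of 1.21. How far have the two new bonds come? C9-C6 has made 45% of its change in bond order, and O8-C1 has made 38% of its change in bond order. The two forming bonds have made 42% of their change in bond order on average, and the blind forecast that the transition state would be central holds: the transition state is central.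

The terminal oxygen carries O8 with a charge of -0.52 e at the reactant end of the path and O8 with a charge of -0.43 e at the transition state. The methylene carbon of partner B carries C1 with a charge of -0.33 e at the reactant end of the path and C1 with a charge of -0.23 e at the transition state. Across the two molecules, partner A has taken up 0.03 e of charge at the transition state, and partner B has given up 0.03 e of charge at the transition state.

Energies come in at this point: here the level is ωB97M-V/def2-TZVP//B3LYP-D3(BJ)/def2-SVP in the gas phase, energies are told in free energy (low modes after Grimme, 1 atm) and a barrier is measured from the complex of the two partners, save where something else is named. From one end of the path to the other the step shows a reaction energy of -17.2 kcal/mol at ωB97M-V/def2-TZVP//B3LYP-D3(BJ)/def2-SVP in the gas phase, in free energy (low modes after Grimme, 1 atm), between the minima at the two ends of the path. Reshaping the molecules carries a price, and the electronic distortion energy of partner A at B3LYP-D3(BJ)/def2-SVP in the gas phase, 15.7 kcal/mol, is larger than that of partner B, 12.5 kcal/mol. Set against that price stands an electronic interaction energy of -15.5 kcal/mol between the two distorted partners at the transition state at B3LYP-D3(BJ)/def2-SVP in the gas phase. The 15.7 kcal/mol of electronic energy to distort partner A, the 12.5 kcal/mol of electronic energy to distort partner B and the electronic interaction energy of -15.5 kcal/mol between them add up to the barrier of 12.7 kcal/mol in electronic energy above the separated molecules at B3LYP-D3(BJ)/def2-SVP in the gas phase. For the climb itself the calculation arrives at a barrier of 24.8 kcal/mol at ωB97M-V/def2-TZVP//B3LYP-D3(BJ)/def2-SVP in the gas phase, in free energy (low modes after Grimme, 1 atm), above the complex of the two partners. The blind forecast of 25.5 kcal/mol for the barrier in free energy (low modes after Grimme, 1 atm) above the complex of the two partners at ωB97M-V/def2-TZVP//B3LYP-D3(BJ)/def2-SVP in the gas phase came out 0.7 kcal/mol too high, which counts as a hit.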